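The methyl member: `c1ccc([N-:7][N+:8]#[CH:2])cc1.C[C:9]#[CH:5]>>C[c:9]1[n:7](-c2ccccc2)[n:8][cH:2][cH:5]1`. The hydroxymethyl member: `c1ccc([N-:7][N+:8]#[CH:2])cc1.OC[C:9]#[CH:5]>>OC[c:9]1[n:7](-c2ccccc2)[n:8][cH:2][cH:5]1`.

The pair shown is made of two reactions of a single class: each time, from left to right as drawn, a 1,3-dipolar cycloaddition of a nitrile imine to an alkyne.

Same in both the methyl member and the hydroxymethyl member: the left-hand side holds the nitrile imine `c1ccc([N-:7][N+:8]#[CH:2])cc1`, with the phenyl ring on N7, a negative formal charge on N7, a positive one on N8, and a triple bond from N8 to C2, which carries one hydrogen. Its partner on the left is a terminal alkyne with a triple bond between C5 and C9: `C[C:9]#[CH:5]` in the methyl member, `OC[C:9]#[CH:5]` in the hydroxymethyl member. The right-hand side is one molecule with a ring of five atoms, in the order C9, N7, N8, C2, C5: `C[c:9]1[n:7](-c2ccccc2)[n:8][cH:2][cH:5]1` for the methyl member, `OC[c:9]1[n:7](-c2ccccc2)[n:8][cH:2][cH:5]1` for the hydroxymethyl member. Two bonds are new on the right: C2-C5 and N7-C9. Both triple bonds of the left are gone, and each of those atom pairs, C2 with N8 and C5 with C9, stays bonded inside the ring. The formal charges on N7 and N8 are gone as well. The one changed group is the group on C9: methyl in the methyl member, hydroxymethyl in the hydroxymethyl member. On the left it sits on an alkyne carbon, directly on an atom whose bonds change. On the right it sits on C9 as a ring atom bonded to N7, the nitrogen that carries the phenyl ring.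

Only the level changes; the reaction energies stay electronic and in the gas phase; two reaction energies within 1.0 kcal/mol of each other are too close to call; otherwise the more negative one is named as the lower; the same structures, those optimised at B3LYP-D3(BJ)/def2-SVP, are used at both levels; a reaction energy is, for both members, the difference between the separate, relaxed molecules of the two sides, left-hand side subtracted from right-hand side.

At M06-2X/def2-TZVP the reaction energy of the methyl member is -104.6 kcal/mol and that of the hydroxymethyl member -108.1 kcal/mol; the difference comes to 3.5 kcal/mol, and the lower value belongs to the hydroxymethyl member.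

At ωB97M-V/def2-TZVP, -108.7 kcal/mol is computed as the reaction energy of the methyl member, -112.1 kcal/mol as that of the hydroxymethyl member; the hydroxymethyl member's reaction energy is the lower of the two, by 3.4 kcal/mol.

Run the hydroxymethyl member's reaction forwards and the methyl member's backwards, on paper: the energy of that exchange is the hydroxymethyl member's reaction energy less the methyl member's.

From M06-2X/def2-TZVP to ωB97M-V/def2-TZVP, -4.1 kcal/mol is the shift of the methyl member's reaction energy and -4.0 kcal/mol that of the hydroxymethyl member's; the difference between the two changes by 0.1 kcal/mol, from -3.5 kcal/mol to -3.4 kcal/mol.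

In this class, where 190 pairs of 199 reactions are counted, one reaction energy shifts by 4.2 kcal/mol and a pair's difference by 0.3 kcal/mol (median sizes); in eight pairs out of ten the difference changes by 0.6 kcal/mol at most; a lower member can be named at M06-2X/def2-TZVP in 137 pairs: at ωB97M-V/def2-TZVP the same member is lower in 130, the other in none, and the call is too close in 7; this pair was itself counted for the class.

If a pair is a new one of this class, the difference at M06-2X/def2-TZVP serves as the estimate at ωB97M-V/def2-TZVP, to within 0.6 kcal/mol eight times out of ten; the ranking is kept in 130 of 137 ranked pairs; for a single reaction energy the median shift is 4.2 kcal/mol: at least twice a difference's 0.3 kcal/mol; what is measured is the change of level, not the error of either level.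

This pair's own difference changes by 0.1 kcal/mol between the two settings, within the rule's 0.6 kcal/mol; the hydroxymethyl member stays the lower member, at M06-2X/def2-TZVP and at ωB97M-V/def2-TZVP.

How often such an estimate holds was counted on some computed cases of the class; for further cases it may hold less often.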